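The bond that has to be made and the double bonds that have to give way are named by the atom labels of the reaction as drawn: `CC(C)(C)/[CH:8]=[C:2](\C)[C:4](=[OH+])[CH:1]=[CH2:5]>>CC(C)(C)[C@@H:8]1[CH2:5][CH+:1][C:4](O)=[C:2]1C`. As drawn, from left to right, this step is a Nazarov cyclisation. The reactant is an open-chain cation. Its five labelled carbons form one unbranched run, C5, C1, C4, C2, C8, with an oxygen on the middle carbon C4. That oxygen carries a hydrogen and the formal positive charge, and it is double-bonded to C4, so the run holds a protonated ketone. On one side of C4 lies an unsubstituted vinyl arm: C1 bears one hydrogen, C5 is a methylene end with two hydrogens, and a double bond joins them. On the other side lies a substituted alkene arm: C2 bears a methyl group, C8 bears one hydrogen and a tert-butyl group, and a double bond joins them as well. The two ends of the run are C5 and C8, and these are the atoms that bond to each other. C5-C8 forms and closes the ring. C5-C1 drops to a single bond. C2-C8 drops to a single bond. C1-C4 is drawn as a single bond on both sides of the arrow. The product is a five-membered carbocycle of C1, C2, C4, C5 and C8, in which C8 is now a stereocentre with its hydrogen and tert-butyl group, C5 is a ring methylene, C1 bears one hydrogen and the formal positive charge, C4 bears a hydroxyl group, and C2 keeps its methyl group and shares the ring's double bond with C4. Counted from the reactant at its lowest located minimum; in this class one molecule passes through the saddle point; all at B3LYP-D3(BJ)/def2-SVP in the gas phase, the geometries and harmonic frequencies too. Vibrations keep half a quantum each even at absolute zero: the zero-point energy; its change on the way to the saddle point goes into the barrier. 14.3 kcal/mol in electronic energy, 13.5 kcal/mol with zero-point energy: a correction of -0.8 kcal/mol. Over 133 counted reactions of the class: a median of -0.8 kcal/mol, -1.0 kcal/mol to -0.5 kcal/mol for four in five. For a further reaction of the class: its electronic barrier less 0.8 kcal/mol, margin 0.3 kcal/mol: enough in at least four of five counted reactions. Here: 14.3 kcal/mol less 0.8 kcal/mol leaves 13.5 kcal/mol, against 13.5 kcal/mol computed: 0.0 kcal/mol apart, inside the margin.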